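Could you take me through `CCC[C@@H:5](C)[C:8](=O)[CH:7]=[N+:3]=[N-:9]>>CCC[C@@H:5](C)[CH:7]=[C:8]=O.[N:3]#[N:9]`: what has to happen to C5-C7, C5-C8 and C7-N3, and how high is the barrier?

As drawn, from left to right, this step is a Wolff rearrangement.

Let us read it from the structures. C5-C7 has to form, while C5-C8 and C7-N3 have to break. The reactant is a diazo ketone. Its C8 is the carbonyl carbon: it carries the oxygen and stands between C5 and C7. C5 is a stereocentre as drawn and bears a hydrogen, a methyl group and a propyl chain. C7 bears one hydrogen and the diazo group, in which N3 carries the formal plus charge and N9 the formal minus charge. With the break of C7-N3, N3 and N9 leave as neutral dinitrogen, drawn with a triple bond between them. The other product is a ketene: C5 is now bound to C7, which also bears its hydrogen, C8-C7 rises to a double bond, and C8 is left with two double bonds, one to C7 and one to oxygen.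

Geometries from B3LYP-D3(BJ)/def2-SVP; on them electronic energies in the gas phase, barriers from the reactant at its lowest located minimum. From B3LYP-D3(BJ)/def2-SVP to B3LYP-D3(BJ)/def2-TZVP this step's barrier goes from 42.2 kcal/mol to 37.4 kcal/mol: by -4.8 kcal/mol. That move has a median of -5.7 kcal/mol in its class (107 steps computed alike) and runs from -6.2 kcal/mol to -4.9 kcal/mol in eight of ten: this step lies over the upper end of that span. For a next step computed alike expect the barrier at B3LYP-D3(BJ)/def2-TZVP within 0.8 kcal/mol of its barrier at B3LYP-D3(BJ)/def2-SVP plus the class's median: eight of ten or more of the counted steps lay inside. Left as it stands, this step's 42.2 kcal/mol at B3LYP-D3(BJ)/def2-SVP lies 4.8 kcal/mol from its barrier at B3LYP-D3(BJ)/def2-TZVP; once the median is added the distance is 0.9 kcal/mol (the sum: 36.5 kcal/mol): outside the allowance. This step is itself among the 107 steps counted.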